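I start with what the forecaster could see. It had the structures, the bonds that change, the level and the medium. It had no number from the calculation: no energy and no length. So I look at the same drawing. The step as drawn is `CO[c:8]1o[cH:3][cH:1][cH:5]1.FC(F)C[CH:6]=[O:7]>>CO[C@@:8]12O[C@@H:3]([CH:1]=[CH:5]1)[C@H:6](CC(F)F)[O:7]2`. The step drawn here, read from left to right, is a hetero-Diels-Alder reaction of a diene with a heterodienophile. Partner A is `CO[c:8]1[cH:5][cH:1][cH:3]o1`, which bears C1, C3, C5 and C8, and partner B is `[O:7]=[CH:6]CC(F)F`, which bears C6 and O7.

I read the structures. Partner A is a ring of five atoms with one ring oxygen. C3 and C8 are both bonded to that oxygen. C8 carries the methoxy group. C3 carries a hydrogen. Partner B has an aldehyde end, with C6 double-bonded to O7, and its chain ends in a difluoromethyl group. Two bonds form: C3-C6 and C8-O7. C6-O7 drops to a single bond. C1-C5 rises to a double bond. In the product, C8 is bonded to three oxygens.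

Now the forecaster's line of thought. The forecaster reasoned that the methoxy group on C8 would push electron density into the ring. It thought that C3 would then be the most nucleophilic carbon. The forecaster expected C6 to be the electrophilic end of the carbonyl. The fluorines should sharpen that electrophilicity. It concluded that C3-C6 would form well ahead of C8-O7. The forecaster judged that the ring would be a reluctant diene. It thought that an aldehyde without an acid would be a weak partner. Both points should push the barrier up, and the methoxy group and the fluorines should pull it down somewhat. The forecaster expected C8-O7 to be considerably longer than C3-C6 at the saddle point. It reasoned that the second bond would be so far from formed that the transition state would be early.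

I turn to the calculation, orbitals before energies. Partner A comes with the HOMO of partner A at -5.5 eV at B3LYP-D3(BJ)/def2-SVP. Partner B comes with the LUMO of partner B at -1.2 eV at B3LYP-D3(BJ)/def2-SVP. Across the pair, the gap from the HOMO of partner B to the LUMO of partner A at B3LYP-D3(BJ)/def2-SVP, 8.3 eV, is larger than the gap from the HOMO of partner A to the LUMO of partner B at B3LYP-D3(BJ)/def2-SVP, 4.3 eV.

Now the energy. Unless something else is named, barriers are counted from the separated molecules and given in electronic energy, in the gas phase, at ωB97M-V/def2-TZVP//B3LYP-D3(BJ)/def2-SVP. The path computed for this step runs through the exo saddle point, though the endo one is lower in energy. The two ends of the step come with a -7.9 kcal/mol reaction energy at ωB97M-V/def2-TZVP//B3LYP-D3(BJ)/def2-SVP in the gas phase, in electronic energy, between the separate, relaxed molecules of the two sides. For the height of the saddle point, the calculation gives a barrier of 14.0 kcal/mol at ωB97M-V/def2-TZVP//B3LYP-D3(BJ)/def2-SVP in the gas phase, in electronic energy, above the separated molecules. The blind forecast of 24.0 kcal/mol for the barrier in electronic energy above the separated molecules at ωB97M-V/def2-TZVP//B3LYP-D3(BJ)/def2-SVP in the gas phase was 10.0 kcal/mol too high.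

I go to the carbon-carbon bond. The step ends with C3-C6 at 1.57 Å at the product end of the path. The optimised saddle point has C3-C6 at 1.83 Å at the transition state. The forecast of 2.05 Å for C3-C6 was 0.22 Å too long.

The carbon-oxygen bond comes next. The path closes with C8-O7 at 1.46 Å at the product end of the path. The same saddle point has C8-O7 at 2.18 Å at the transition state. The forecast of 2.50 Å for C8-O7 was 0.32 Å too long.

What about the rest of the ring? By bond order is meant the Wiberg bond order in the IAO basis, by charge the IAO charge, at B3LYP-D3(BJ)/def2-SVP. In the computed structure I find a C1-C5 bond order of 1.63 at the transition state, a C3-C1 bond order of 1.17 and a C5-C8 bond order of 1.19. The carbonyl of partner B shows a C6-O7 bond order of 1.34.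

Charge is my next question. Partner A has given up 0.40 e of charge at the transition state, and partner B has taken up 0.40 e of charge at the transition state. O7 starts with a charge of -0.39 e on O7 at the reactant end of the path and reaches a charge of -0.57 e on O7 at the transition state. On C8 I find a charge of 0.37 e on C8 at the reactant end of the path, then a charge of 0.48 e on C8 at the transition state.

I commit to the shape of the path. The path runs in one stage.

How far have the two forming bonds come? The saddle point carries a C3-C6 bond order of 0.62 at the transition state and a C8-O7 bond order of 0.23. C3-C6 has made 66% of its change in bond order. C8-O7 has made 27% of its change in bond order. The two forming bonds have made 47% of their change in bond order on average. The blind forecast that the transition state would be early does not hold: the saddle point is central.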